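How does the four-membered ring in this molecule come open, and how high is the climb?

Good question, and we can work through it slowly, starting from the drawing. Start at the reactant end of the path, with `C[C@H:2]1[CH:7]=[C:4](c2ccccn2)[O:1]1`. The ring of this molecule has four atoms, one of them oxygen. Going round it, O1 is bonded to C2, C2 to C7, C7 to C4, and C4 back to O1. The double bond of the ring joins C4 and C7. C2 carries the methyl group and one hydrogen, C7 carries one hydrogen, and C4 carries the pyridine ring through the carbon next to its nitrogen.

Now put both sides of the step next to each other: `C[C@H:2]1[CH:7]=[C:4](c2ccccn2)[O:1]1>>C/[CH:2]=[CH:7]/[C:4](c1ccccn1)=[O:1]`. As drawn, from left to right, this step is a four-electron ring opening of a 2H-oxete.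

Compare the two sides bond by bond, and take your time here. O1-C2 breaks, and with that the ring is lost. O1-C4 rises to a double bond. C7-C2 rises to a double bond. C4-C7 drops to a single bond. The methyl group stays on C2 and the pyridine ring stays on C4 on both sides of the arrow.

We now follow energies and bonds along the path, and two conventions go with them. For the energies, unless something else is named, an energy here is an electronic energy at B3LYP-D3(BJ)/def2-SVP in the gas phase, and a barrier is counted from the minimum at the reactant end of the path. Bond orders are Wiberg bond orders in the IAO basis. The bond to keep your eye on is O1-C2. At 1% of the stretch of the path in which the bonds change the electronic energy at B3LYP-D3(BJ)/def2-SVP in the gas phase is 11.2 kcal/mol above the minimum at the reactant end of the path, with O1-C2 at 1.61 Å (bond order 0.85).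

In how many stages do the bonds change along the path? Along the path the bonds change in one stage.

Where does the transition state lie, and how far have the bond changes come there? The transition state lies at 51% of the stretch of the path in which the bonds change, and judged by how far the bond changes have come, the transition state is central.

And where does O1-C2 reach the middle of its change? O1-C2 reaches half of its change at 54% of the stretch of the path in which the bonds change.

Now go to O1 and C2 once more, at the transition state. At 51% of the stretch of the path in which the bonds change the electronic energy at B3LYP-D3(BJ)/def2-SVP in the gas phase is 22.8 kcal/mol above the minimum at the reactant end of the path, with O1-C2 at 1.97 Å (bond order 0.52). At 51% of that stretch the path is not yet at its end: the energy there lies 51.6 kcal/mol above the minimum at the product end of the path. The calculation finds a reaction energy in electronic energy between the minima at the two ends of the path at B3LYP-D3(BJ)/def2-SVP in the gas phase that comes to -28.8 kcal/mol.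

How high is the barrier that the molecule has to pass on this path? In the calculation that climb comes out as a 22.8 kcal/mol barrier in electronic energy above the minimum at the reactant end of the path at B3LYP-D3(BJ)/def2-SVP in the gas phase. Right beside it stands a 25.5 kcal/mol barrier in electronic energy above the minimum at the reactant end of the path at ωB97M-V/def2-TZVP//B3LYP-D3(BJ)/def2-SVP in the gas phase.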